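Note for later on this one. What the forecaster could see: the two structures, the product, which bonds change, the level and the medium. What it could not see: any number from the calculation, whether energy, distance, bond order or charge. So start where it started, with the drawing: `CC[N+:5](=[CH2:6])[O-:7].c1coc([C:4]#[CH:1])n1>>CC[N:5]1[CH2:6][CH:1]=[C:4](c2ncco2)[O:7]1`.

The step drawn here, read from left to right, is a 1,3-dipolar cycloaddition of a nitrone to an alkyne.

Partner A is `[CH2:6]=[N+:5]([O-:7])CC`, which bears N5, C6 and O7, and partner B is `[CH:1]#[C:4]c1ncco1`, which bears C1 and C4. Reading the drawing: C6 is a methylene end with hydrogens only, N5 bears the ethyl group and the formal positive charge, and O7 bears the formal negative charge. On the other side, C1 is the terminal alkyne carbon with its hydrogen, and C4 carries the oxazolyl ring. Two bonds form, C6-C1 and O7-C4. That closes a ring of five atoms in the product: N5, C6, C1, C4 and O7. C6-N5 drops to a single bond, and C1-C4 is drawn triple on the left and double on the right. The ethyl group and the oxazolyl ring come through unchanged as drawn.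

Now the reasoning from those structures. The forecaster argued that two molecules joining in one step should pay an entropic price, and that this price would come on top of the electronic barrier once converted to free energy. The forecaster expected a strongly exergonic step because two pi bonds would trade for two sigma bonds and a ring. It reasoned that such a step should have an early transition state, with both forming bonds still long. The forecaster expected the carbon-oxygen bond to be the longer of the two at that point. It argued that the oxygen end would be approaching the carbon that bears the ring, and that bond formation to a dipole oxygen should trail in any case.

Now the calculation, beginning with the geometry of the saddle point. The structure has a single imaginary frequency of 400i cm-1, and the path runs in one stage. Of the stretching of the two forming bonds in the imaginary mode, C6-C1 makes up 83%.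

Next, the distances. The optimised structure has a C6-C1 distance of 2.06 Å at the transition state; the forecast of 2.20 Å for C6-C1 was 0.14 Å too long, which counts as a hit. Turning to the bond at the oxygen end, the same structure shows an O7-C4 distance of 2.34 Å; the forecast of 2.36 Å for O7-C4 was 0.02 Å too long, which counts as a hit. Once the ring has closed, the path ends with a C6-C1 distance of 1.50 Å at the product end of the path and an O7-C4 distance of 1.36 Å.

Distances alone leave open how far the electrons have gone, so bond orders come next. For this part, by bond order is meant the Wiberg bond order in the IAO basis, by charge the IAO charge, at B3LYP-D3(BJ)/def2-SVP. The two new bonds stand at a C6-C1 bond order of 0.42 at the transition state and an O7-C4 bond order of 0.22. Inside the partners, the old bonds carry a C6-N5 bond order of 1.35, a C1-C4 bond order of 2.44 and an N5-O7 bond order of 1.28. C6-C1 is further along than O7-C4 at the transition state. In terms of progress, C6-C1 stands at 40% of its change in bond order at the transition state, and O7-C4 stands at 20% of its change in bond order. The two forming bonds have made 30% of their change in bond order on average. The blind forecast that the transition state would be early holds: the saddle point is early.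

Charge between the two molecules comes next: partner A has given up 0.08 e of charge at the transition state, and partner B has taken up 0.08 e of charge at the transition state. At the carbon end of partner A, the calculation sets C6 with a charge of -0.27 e at the reactant end of the path beside C6 with a charge of -0.19 e at the transition state. The oxygen end of partner A gives O7 with a charge of -0.51 e at the reactant end of the path beside O7 with a charge of -0.43 e at the transition state.

That leaves the energies. For these, unless something else is named, barriers are counted from the separated molecules and given in free energy (low modes after Grimme, 1 M), in the gas phase, at ωB97X-D/def2-TZVP//B3LYP-D3(BJ)/def2-SVP. Across the whole step, the calculation has a reaction energy of -35.3 kcal/mol in free energy (low modes after Grimme, 1 M) between the separate, relaxed molecules of the two sides at ωB97X-D/def2-TZVP//B3LYP-D3(BJ)/def2-SVP in the gas phase. Getting each molecule into its shape at the saddle point has a price: the electronic distortion energy of partner B at B3LYP-D3(BJ)/def2-SVP in the gas phase, 8.8 kcal/mol, is smaller than that of partner A, 11.3 kcal/mol. The 11.3 kcal/mol of electronic energy to distort partner A, the 8.8 kcal/mol of electronic energy to distort partner B and the electronic interaction energy of -15.1 kcal/mol between them add up to the barrier of 5.0 kcal/mol in electronic energy above the separated molecules at B3LYP-D3(BJ)/def2-SVP in the gas phase.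

Last comes the climb in free energy, which stands at a barrier of 24.6 kcal/mol in free energy (low modes after Grimme, 1 M) above the separated molecules at ωB97X-D/def2-TZVP//B3LYP-D3(BJ)/def2-SVP in the gas phase. The blind forecast of 24.0 kcal/mol for the barrier in free energy (low modes after Grimme, 1 M) above the separated molecules at ωB97X-D/def2-TZVP//B3LYP-D3(BJ)/def2-SVP in the gas phase was 0.6 kcal/mol too low, which counts as a hit.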